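`CC[C@H]1[C@H]([N+](=O)[O-])[C@H:6]2[C:1](=O)[O:3][C@@H:5]1[CH:4]=[CH:9]2`

Start with the drawing, as you always should. You have a six-membered carbon ring, bridged across C5 and C6 by a lactone unit. C6 is bonded to the carbonyl carbon C1, and the carbon next to C6 carries the nitro group. C5 is bonded to the ring oxygen O3, and the carbon next to C5 carries the ethyl group. Between C5 and C6, on the other side of the ring, runs the double bond C4-C9.

Now the step as drawn: `CC[C@H]1[C@H]([N+](=O)[O-])[C@H:6]2[C:1](=O)[O:3][C@@H:5]1[CH:4]=[CH:9]2>>O=[C:1]=[O:3].CC[C@H]1[C@H]([N+](=O)[O-])[CH:6]=[CH:9][CH:4]=[CH:5]1`.

The step drawn here, read from left to right, is a retro-Diels-Alder loss of carbon dioxide from the bicyclic adduct of a 2-pyrone and an alkene.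

What has to change? Two bonds break, C6-C1 and C5-O3. C6-C9 and C4-C5 rise to double bonds, C4-C9 drops to a single bond, and O3-C1 rises to a double bond. So the bridge leaves as carbon dioxide, and the six-membered ring remains as a diene with its nitro and ethyl groups in place.

How high should the climb be? The forecaster reasoned that the nitro group would stabilise the developing diene by conjugation, but was mistaken, since that group sits on a saturated carbon and is not conjugated with the diene. It reasoned that release of the bicyclic lactone bridge would lower the barrier further. And where should the step end? The forecaster argued that the stability of carbon dioxide and the conjugated diene would put the products clearly below the reactant.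

Before any number, let us fix our terms. Here the level is ωB97M-V/def2-TZVP//B3LYP-D3(BJ)/def2-SVP in the gas phase, energies are told in electronic energy and a barrier is measured from the reactant at its lowest located minimum, save where something else is named. For the saddle point, the calculation gives a barrier of 38.0 kcal/mol at ωB97M-V/def2-TZVP//B3LYP-D3(BJ)/def2-SVP in the gas phase, in electronic energy, above the reactant at its lowest located minimum. The blind forecast of 27.0 kcal/mol for the barrier in electronic energy above the reactant at its lowest located minimum at ωB97M-V/def2-TZVP//B3LYP-D3(BJ)/def2-SVP in the gas phase was 11.0 kcal/mol too low.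

Is that the only barrier you can quote? Ask what kind of energy you mean. Zero-point energy is the vibrational energy that a molecule keeps even in its lowest state. Include it and you reach a barrier of 35.3 kcal/mol at ωB97M-V/def2-TZVP//B3LYP-D3(BJ)/def2-SVP in the gas phase, in electronic energy with zero-point energy, above the reactant at its lowest located minimum. Next comes a barrier of 35.8 kcal/mol at ωB97M-V/def2-TZVP//B3LYP-D3(BJ)/def2-SVP in the gas phase, in enthalpy, above the reactant at its lowest located minimum. Go on to free energy and you have a barrier of 34.3 kcal/mol at ωB97M-V/def2-TZVP//B3LYP-D3(BJ)/def2-SVP in the gas phase, in free energy (harmonic, 1 atm), above the reactant at its lowest located minimum. Treat the low modes separately and you find a barrier of 34.7 kcal/mol at ωB97M-V/def2-TZVP//B3LYP-D3(BJ)/def2-SVP in the gas phase, in free energy (low modes after Grimme, 1 atm), above the reactant at its lowest located minimum. What about the standard state? For the harmonic treatment you get a barrier of 34.3 kcal/mol at ωB97M-V/def2-TZVP//B3LYP-D3(BJ)/def2-SVP in the gas phase, in free energy (harmonic, 1 M), above the reactant at its lowest located minimum. For the low-mode treatment you get a barrier of 34.7 kcal/mol at ωB97M-V/def2-TZVP//B3LYP-D3(BJ)/def2-SVP in the gas phase, in free energy (low modes after Grimme, 1 M), above the reactant at its lowest located minimum.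

Now keep the geometries and change the method. On the geometries optimised at B3LYP-D3(BJ)/def2-SVP, the saddle point's and those of the minima on both sides, the barrier in electronic energy above the reactant at its lowest located minimum in the gas phase comes to 31.0 kcal/mol at B3LYP-D3(BJ)/def2-SVP, 30.5 kcal/mol at B3LYP/6-31G(d), 30.3 kcal/mol at B3LYP-D3(BJ)/6-31G(d), 38.4 kcal/mol at M06-2X/6-311+G(d,p) and 38.0 kcal/mol at ωB97M-V/def2-TZVP. And the shifts, one at a time? With B3LYP-D3(BJ)/def2-SVP as the reference, B3LYP/6-31G(d)//B3LYP-D3(BJ)/def2-SVP moves the barrier, counted from the reactant at its lowest located minimum, by no more than 0.5 kcal/mol, in electronic energy in the gas phase: the two values count as about the same. Next, with B3LYP-D3(BJ)/def2-SVP as the reference, B3LYP-D3(BJ)/6-31G(d)//B3LYP-D3(BJ)/def2-SVP moves the barrier, counted from the reactant at its lowest located minimum, by no more than 0.7 kcal/mol, in electronic energy in the gas phase: the two values count as about the same. Then, with B3LYP-D3(BJ)/def2-SVP as the reference, M06-2X/6-311+G(d,p)//B3LYP-D3(BJ)/def2-SVP gives a barrier, counted from the reactant at its lowest located minimum, that is 7.4 kcal/mol higher, in electronic energy in the gas phase.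

Where does the step lead? The path ends with a reaction energy of -5.5 kcal/mol at ωB97M-V/def2-TZVP//B3LYP-D3(BJ)/def2-SVP in the gas phase, in electronic energy, between the minima at the two ends of the path. The geometry's own method gives a reaction energy of -8.9 kcal/mol at B3LYP-D3(BJ)/def2-SVP in the gas phase, in electronic energy, between the minima at the two ends of the path. The step also has a reaction energy of -1.5 kcal/mol at ωB97M-V/def2-TZVP//B3LYP-D3(BJ)/def2-SVP in the gas phase, in electronic energy, between the separate, relaxed molecules of the two sides. For the overall energy of the step, the blind forecast of -17.0 kcal/mol for the reaction energy in electronic energy between the separate, relaxed molecules of the two sides at ωB97M-V/def2-TZVP//B3LYP-D3(BJ)/def2-SVP in the gas phase was 15.5 kcal/mol too low.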